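On seeing the two structures, the forecaster thought of a dipole adding across a triple bond. The drawn molecules allow that much to be read off directly. In `C/[N+:7]([CH2-:4])=[CH:3]\C#N` the positively charged nitrogen N7 carries a methyl group and lies between two carbon ends: C4, a methylene carbon drawn with the negative charge, and C3, which bears the cyano group. In `C1CC1[C:9]#[CH:5]` the triple bond joins C9, which bears the cyclopropyl ring, to C5, which carries only a hydrogen. The product `C[N:7]1[CH2:4][CH:5]=[C:9](C2CC2)[C@@H:3]1C#N` holds a five-membered ring made of N7, C4, C5, C9 and C3. Two bonds form, C3-C9 and C4-C5, and the triple bond between C9 and C5 is drawn as a double bond in the product, while the double bond between N7 and C3 becomes a single bond.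

The forecaster reasoned that the two ends of the dipole differ electronically. It thought that the cyano group pulls electron density away from C3, so that C4 would be the more nucleophilic end. The cyclopropyl group was thought to donate into the triple bond, which the forecaster mistakenly took to leave C5 as the electron-poorer carbon of the alkyne; such donation would make C5 the electron-richer one. The forecaster concluded that C4 would reach for C5 at closer range, while C3 should approach C9 from a greater distance. The space taken by the cyclopropyl ring next to C9 was expected to add to that difference in the two lengths.

On the energy, the forecaster argued that the dipole is a reactive species of high energy and that the ring closure should release a great deal of energy. It reasoned that the unactivated alkyne and the cyano group on the dipole would push the barrier somewhat above that of the easiest cases. Since so much energy was expected to be released, the forecaster inferred that the transition state would lie early, with both new bonds still long.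

Now to the calculation, for which names are needed: partner A is `[CH2-:4]/[N+:7](C)=[CH:3]/C#N`, which bears C3, C4 and N7, and partner B is `[CH:5]#[C:9]C1CC1`, which bears C5 and C9. The geometry of the saddle point comes up before any energy. Between the cyano-bearing carbon and the cyclopropyl-bearing carbon the optimised structure has a C3-C9 distance of 2.54 Å at the transition state. The forecast of 2.60 Å for C3-C9 came out 0.06 Å too long, which counts as a hit. At the other pair of ends, the methylene carbon and the terminal alkyne carbon, the same structure shows a C4-C5 distance of 2.32 Å. For this second contact, the forecast of 2.20 Å for C4-C5 came out 0.12 Å too short, which counts as a hit. For scale, the finished ring has a C3-C9 distance of 1.53 Å at the product end of the path and a C4-C5 distance of 1.50 Å.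

The next question is how far the bonding itself has changed at that point. A convention is needed here: charges are IAO charges and bond orders are Wiberg bond orders in the IAO basis, at B3LYP-D3(BJ)/def2-SVP. By this count, C3-C9 has made 19% of its change in bond order at the transition state, and C4-C5 has made 26% of its change in bond order. Over the pair, on average the two forming bonds stand at 22% of their change in bond order. As to where the saddle point lies on the path, the blind forecast that the transition state would be early holds: the saddle point is early. The calculation also finds that the path runs in one stage, and the saddle point has a single imaginary frequency of 351i cm-1.

What remains is the height of the saddle point. For the energies, the level is ωB97M-V/def2-TZVP//B3LYP-D3(BJ)/def2-SVP in the gas phase and the energies are given in electronic energy, unless something else is named; a barrier is counted from the separated molecules. A split of the energy into parts is available at the level of the geometry: the 7.1 kcal/mol of electronic energy to distort partner A, the 7.2 kcal/mol of electronic energy to distort partner B and the electronic interaction energy of -14.7 kcal/mol between them add up to the barrier of -0.4 kcal/mol in electronic energy above the separated molecules at B3LYP-D3(BJ)/def2-SVP in the gas phase. The ring closure itself has a reaction energy in electronic energy between the separate, relaxed molecules of the two sides at ωB97M-V/def2-TZVP//B3LYP-D3(BJ)/def2-SVP in the gas phase that comes to -77.8 kcal/mol. With the energy refined on the same geometry, the computed result is a barrier in electronic energy above the separated molecules at ωB97M-V/def2-TZVP//B3LYP-D3(BJ)/def2-SVP in the gas phase that comes to 2.4 kcal/mol. Set against this value, the blind forecast of 14.0 kcal/mol for the barrier in electronic energy above the separated molecules at ωB97M-V/def2-TZVP//B3LYP-D3(BJ)/def2-SVP in the gas phase came out 11.6 kcal/mol too high.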